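`Fc1c(F)c(F)c([C:7]2=[CH:8][CH:5]=[CH:2][C@@H:4]2[SiH3:1])c(F)c1F`

What happens when the silyl group moves from one ring carbon to its neighbour here, and how high is the barrier?

Start with what the drawing shows. The ring has five carbons. C4 is its saturated carbon and carries the silyl group, Si1, and a hydrogen. Its neighbour C7 carries the pentafluorophenyl group and is doubly bonded to C8, and C5 and C2 share the second ring double bond. The step as drawn is `Fc1c(F)c(F)c([C:7]2=[CH:8][CH:5]=[CH:2][C@@H:4]2[SiH3:1])c(F)c1F>>Fc1c(F)c(F)c([C@@:7]2([SiH3:1])[CH:8]=[CH:5][CH:2]=[CH:4]2)c(F)c1F`. Si1-C7 forms and Si1-C4 breaks. In the drawing C4-C2 rises to a double bond and C8-C5 rises to a double bond, while C7-C8 drops to a single bond and C5-C2 drops to a single bond.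

The step drawn here, read from left to right, is a [1,5]-sigmatropic shift of a silyl group around a cyclopentadiene ring.

Someone looking only at these structures would expect silicon to bridge C4 and C7 with partial bonds to both. The forecaster reasoned that a large silicon atom with long bonds to carbon would make that bridge comfortably. It reasoned that the two bonds should change in a coupled way with neither one leading. The forecaster expected one smooth stage through a single transition state, and it expected that transition state to be central. The forecaster reasoned that the pentafluorophenyl group on C7 would put the barrier somewhat above that of a ring without the group.

Now follow the path from the reactant end. Unless something else is named, an energy here is an electronic energy at B3LYP-D3(BJ)/def2-SVP in the gas phase, and a barrier is counted from the minimum at the reactant end of the path. By bond order is meant the Wiberg bond order in the IAO basis. Look at Si1 between C4 and C7: 49% into the stretch of the path in which the bonds change, the electronic energy at B3LYP-D3(BJ)/def2-SVP in the gas phase stands at 16.3 kcal/mol above the minimum at the reactant end of the path; Si1-C7 is 2.24 Å long (bond order 0.30), Si1-C4 is 2.13 Å long (0.51).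

Where does the transition state lie? The transition state comes at 60% of the stretch of the path in which the bonds change. The blind forecast that the transition state would be central holds: judged by how far the bond changes have come, the transition state is central. The climb comes out as a 17.7 kcal/mol barrier in electronic energy above the minimum at the reactant end of the path at B3LYP-D3(BJ)/def2-SVP in the gas phase. Beside it stands a 15.4 kcal/mol barrier in electronic energy above the minimum at the reactant end of the path at ωB97M-V/def2-TZVP//B3LYP-D3(BJ)/def2-SVP in the gas phase. On the height, the blind forecast of 15.0 kcal/mol for the barrier in electronic energy above the minimum at the reactant end of the path at B3LYP-D3(BJ)/def2-SVP in the gas phase was 2.7 kcal/mol too low. The blind forecast that the path would run in one stage holds: the path runs in one stage.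

How do Si1-C4 and Si1-C7 stand against each other at the transition state? At the transition state, Si1-C4 and Si1-C7 are about equally far along. Si1-C7 reaches half of its change at 55% of the stretch of the path in which the bonds change, and Si1-C4 reaches half of its change at 55% of that stretch. On the sequence of the two bonds, the blind forecast that the two bonds would change together along the path is left without a verdict here.

Once more look at Si1 with C4 and C7: 100% into the stretch of the path in which the bonds change, the electronic energy at B3LYP-D3(BJ)/def2-SVP in the gas phase stands at 11.8 kcal/mol above the minimum at the reactant end of the path; Si1-C7 is 1.99 Å long (bond order 0.71), Si1-C4 is 2.58 Å long (0.08). The point at 100% of that stretch is not the path's end: its energy stands 2.9 kcal/mol above the minimum at the product end of the path. The calculation gives an 8.9 kcal/mol reaction energy in electronic energy between the minima at the two ends of the path at B3LYP-D3(BJ)/def2-SVP in the gas phase.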